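The bonds that have to be made and broken carry their atom labels in `COC[C@H]1C[C@H:9]2[CH:2]=[CH:5][C@@H:7]1[C:6](=O)[O:4]2>>O=[C:6]=[O:4].COC[C@H]1C[CH:9]=[CH:2][CH:5]=[CH:7]1`. The step drawn here, read from left to right, is a retro-Diels-Alder loss of carbon dioxide from the bicyclic adduct of a 2-pyrone and an alkene. On the left stands one molecule, a bicyclic lactone whose bridgeheads C9 and C7 are joined by three bridges of two atoms each. One bridge is the alkene of C2 and C5, one is the lactone link of O4 and C6, and one is a pair of saturated ring carbons. C7-C6 breaks and C9-O4 breaks, and these two breaks release the lactone bridge as a molecule of its own, carbon dioxide, made up of C6, O4 and the carbonyl oxygen. In that molecule O4-C6 rises to a double bond. The other product is a cyclohexadiene, a ring of six carbons. In this ring C2-C9 rises to a double bond, C7-C5 rises to a double bond, and C5-C2 drops to a single bond. No pair of atoms that is unbonded on the left is bonded on the right: the new bonds of the product side are second bonds between atoms already joined. C7 and C9 each carry one hydrogen and no substituent. The one substituent, a methoxymethyl group, stands on the saturated ring carbon bonded to C7; the other saturated ring carbon, a methylene, is bonded to C9. Everything here is at B3LYP-D3(BJ)/def2-SVP in the gas phase, the geometries and harmonic frequencies too; the two reaction energies told here are taken between the separate, relaxed molecules of the two sides, as the product side's energy less the reactant side's; the class is one in which one molecule becomes two; 298.15 K, every species an ideal gas at 1 atm. In electronic energy the reaction energy is -3.6 kcal/mol, in free energy -18.9 kcal/mol: this step's correction comes to -15.3 kcal/mol. -13.0 kcal/mol is the entropy term by itself: splitting one molecule into two trades vibration for translation and rotation; beside the entropy term stands -2.3 kcal/mol of zero-point energy and thermal enthalpy. Leaving the class aside and counting all 8,144 computed steps in which one molecule becomes two, none larger than 24 non-hydrogen atoms, the median of the corrections is -15.1 kcal/mol and four in five fall between -17.1 kcal/mol and -13.3 kcal/mol; without a class to go by, the estimate is the electronic reaction energy less 15.1 kcal/mol, give or take 2.0 kcal/mol. That margin comes from the steps counted, most of which lose a small molecule, and does not hold for every class: many steps that split a molecule take off about 18 kcal/mol. Narrowed to this class (384 counted steps) the median correction is -15.2 kcal/mol and four in five fall between -15.6 kcal/mol and -14.8 kcal/mol; this step lies inside that range. The class's rule gives a further step's reaction energy in free energy as its electronic reaction energy less 15.2 kcal/mol, give or take 0.4 kcal/mol, that range's farthest reach from its median; neither margin says how accurate a reaction energy is at this level: each measures the spread of the correction. On this step, by the count of molecules alone, -3.6 kcal/mol less 15.1 kcal/mol gives -18.7 kcal/mol, 0.2 kcal/mol from the computed -18.9 kcal/mol: inside the count's margin of 2.0 kcal/mol. By the class's rule the estimate is -3.6 kcal/mol less 15.2 kcal/mol, or -18.8 kcal/mol: a gap of 0.1 kcal/mol to the computed -18.9 kcal/mol, inside that rule's margin of 0.4 kcal/mol; of the two the class's rule lands nearer.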